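`FC(F)[C:7]#[CH:3].C[B:6](C)[Cl:9]`

Trust only the drawing to begin with. On one side stands an alkyne: C7 carries a difluoromethyl group, C3 carries one hydrogen, and the two are joined by a triple bond. On the other side stands a boron compound: B6 carries two methyl groups and Cl9. The reaction as drawn is `FC(F)[C:7]#[CH:3].C[B:6](C)[Cl:9]>>C[B:6](C)/[C:7](C(F)F)=[CH:3]\[Cl:9]`. As drawn, from left to right, this step is a haloboration of an alkyne, boron and the halogen adding to one side over four centres.

Now read the right-hand side atom by atom. B6 with its two methyl groups sits on C7, next to the difluoromethyl group, and Cl9 sits on C3, beside the hydrogen. Two new bonds are drawn, C7-B6 and C3-Cl9, and B6-Cl9 breaks. Between C7 and C3 the drawing shows a double bond where the left side has a triple one. A sceptic then asks what the drawing leaves open: where the transition state lies, how high it stands, and how the bonds at Cl9 change relative to each other.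

The conventions come ahead of any number. The level is B3LYP-D3(BJ)/def2-SVP in the gas phase, the energies are given in electronic energy and a barrier is counted from the complex of the two partners, unless something else is named. Bond orders are Wiberg bond orders in the IAO basis and charges are IAO charges.

The atoms to check are C7, C3, B6 and Cl9. The point at 1% of the stretch of the path in which the bonds change has an electronic energy at B3LYP-D3(BJ)/def2-SVP in the gas phase of 8.4 kcal/mol above the complex of the two partners, with 2.53 Å for C7-B6 (bond order 0.07), 2.88 Å for C3-Cl9 (0.01), 1.82 Å for B6-Cl9 (1.08).

Where, on this path, does the transition state lie? 35% of the stretch of the path in which the bonds change lies before the transition state. How high is that saddle point? The climb comes out as a barrier of 21.7 kcal/mol at B3LYP-D3(BJ)/def2-SVP in the gas phase, in electronic energy, above the complex of the two partners. Beside it stands a barrier of 23.0 kcal/mol at ωB97M-V/def2-TZVP//B3LYP-D3(BJ)/def2-SVP in the gas phase, in electronic energy, above the complex of the two partners.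

How far have C7-B6, C3-Cl9 and B6-Cl9 moved at that saddle point? At the transition state the three forming and breaking bonds stand, on average, at 38% of their change in bond order; under 40% counts as early and over 60% as late, so it is early; the per cent of the stretch measures something else, the place on the way. Of the two new bonds, which has come further there? At the transition state, C7-B6 is further along than C3-Cl9.

What of Cl9, which has to leave B6 for C3: do its two bonds move separately or as a pair? Along the path C3-Cl9 and B6-Cl9 change together. Where does each of the two pass its midpoint? C3-Cl9 is half changed at 45% of the stretch of the path in which the bonds change, and B6-Cl9 is half changed at 46% of that stretch.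

Now a check at C3, B6 and Cl9. The point at 98% of the stretch of the path in which the bonds change has an electronic energy at B3LYP-D3(BJ)/def2-SVP in the gas phase of 10.0 kcal/mol below the complex of the two partners, with 1.59 Å for C7-B6 (bond order 0.91), 1.77 Å for C3-Cl9 (1.00), 2.74 Å for B6-Cl9 (0.11). At 98% of that stretch the path is not yet at its end: the energy there lies 4.2 kcal/mol above the minimum at the product end of the path. The step as a whole has a reaction energy of -14.2 kcal/mol at B3LYP-D3(BJ)/def2-SVP in the gas phase, in electronic energy, between the minima at the two ends of the path.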